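The bonds to make and break can be read off the drawing: `C[C:3](C)=[C:8]=O.C1C[CH:5]=[CH:1]1>>C[C:3]1(C)[C:8](=O)[C@H:1]2CC[C@@H:5]12`. As drawn, from left to right, this step is a [2+2] cycloaddition of a ketene with an alkene to a cyclobutanone. Two new bonds are needed: C3-C5 forms and C8-C1 forms. C3-C8 drops to a single bond, and C1-C5 drops to a single bond. The ketene `C[C:3](C)=[C:8]=O` is dimethylketene: C3 carries two methyl groups and is double-bonded to C8, which is also double-bonded to oxygen. The alkene `[CH:5]1=[CH:1]CC1` is cyclobutene, a four-membered ring in which C1 and C5 are the doubly bonded carbons, each with one hydrogen, and two methylene groups complete the ring. The product `C[C:3]1(C)[C:8](=O)[C@H:1]2CC[C@H:5]21` is a ketone with C8 as its carbonyl carbon, and it has two four-membered rings sharing one edge, with C1 and C5 as the fusion carbons. No structure was relaxed in a solvent model: each such model acts on the gas-phase geometries as they are; every barrier here is an electronic energy at B3LYP-D3(BJ)/def2-SVP; a barrier is counted from the separated molecules. In the gas phase this step's barrier is 26.0 kcal/mol; in a conductor-like polarizable continuum model of toluene it is 24.1 kcal/mol; that makes a shift of -1.9 kcal/mol. Among the steps counted for the class, 79 in all, the barrier shifts by a median of -1.7 kcal/mol, in eight of ten steps by -3.1 kcal/mol to -0.9 kcal/mol; this step belongs to those counted and lies within that span. As for a further step of this class, the class's rule gives that step's barrier in the conductor-like model of toluene as the one in the gas phase less 1.7 kcal/mol; the margin that goes with the estimate is 1.4 kcal/mol, the farthest that the span runs from its median; no error of a continuum model is in that margin, only the spread of the shift; with 1.4 kcal/mol of margin on 1.7 kcal/mol, eight cases of ten share the sign of the shift, while its size runs from -3.1 kcal/mol to -0.9 kcal/mol. On the present step 26.0 kcal/mol less 1.7 kcal/mol comes out at 24.3 kcal/mol, and the calculation in the conductor-like model of toluene has 24.1 kcal/mol; the two lie 0.2 kcal/mol apart, inside the margin; had nothing been taken off, 1.9 kcal/mol would lie between the two.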